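`C[n:6]1[n:9][n:4][c:7](-c2ccccc2-c2ccccc2)[n:2]1>>C[N-:6][N+:2]#[C:7]c1ccccc1-c1ccccc1.[N:9]#[N:4]`

`CC(=O)Oc1ccccc1-[c:7]1[n:4][n:9][n:6](C)[n:2]1>>CC(=O)Oc1ccccc1[C:7]#[N+:2][N-:6]C.[N:4]#[N:9]`

Each of the two reactions drawn here, read from left to right, is a loss of dinitrogen from a 2-substituted tetrazole to a nitrile imine.

What stays the same in both reactions is the ring that comes apart and everything on it. Each starting molecule is a tetrazole with a methyl group on one ring nitrogen and a benzene ring on the ring carbon. The tetrazole ring has five atoms, four of them nitrogen and one carbon. Going round it, C7 is bonded to N4, N4 to N9, N9 to N6, N6 to N2, and N2 back to C7; the methyl group stands on N6 and the benzene ring on C7. The labels mean the same atoms in both drawings. Two ring bonds break in each reaction, C7-N4 and N6-N9, and no bond forms between atoms that were apart. What comes away is N9 and N4, joined by a triple bond as a molecule of dinitrogen. What remains is an open chain: C7 triple-bonded to N2, a positive formal charge on N2, a negative one on N6, with the methyl group still on N6 and the benzene ring still on C7.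

The one change lies on that benzene ring, at the carbon next to the one bonded to C7. The phenyl member has a second benzene ring there, joined by a carbon-carbon bond. The acetoxy member has an acetoxy group there, joined through its oxygen. Each group sits further off from the reacting atoms, with two ring carbons between it and C7.

The numbers compared are electronic energies in the gas phase; the energies at both levels rest on the geometries optimised at B3LYP-D3(BJ)/def2-SVP; two barriers that lie 1.0 kcal/mol or less apart count as too close to call; a barrier means, for both members, the height above the reactant at its lowest located minimum. For the phenyl member the barrier at B3LYP/def2-SVP is 42.1 kcal/mol, for the acetoxy member it is 44.2 kcal/mol; between the two lies a gap of 2.1 kcal/mol, the phenyl member being the lower. At B3LYP-D3(BJ)/def2-SVP one finds a barrier of 41.6 kcal/mol for the phenyl member and of 43.7 kcal/mol for the acetoxy member, a gap of 2.1 kcal/mol with the phenyl member as the lower. Set against B3LYP/def2-SVP, B3LYP-D3(BJ)/def2-SVP moves the phenyl member's barrier by -0.5 kcal/mol and the acetoxy member's by -0.5 kcal/mol; the gap, the acetoxy member's barrier less the phenyl member's, stays at +2.1 kcal/mol: no move, to the tenth. Among 46 counted pairs that 46 reactions of the class form, the median size of a barrier's move is 0.3 kcal/mol, that of a gap's move 0.2 kcal/mol; 0.4 kcal/mol or less holds for eight of ten gaps; among the 25 pairs with a called gap at B3LYP/def2-SVP the order is the same at B3LYP-D3(BJ)/def2-SVP for 23, the other way round for none and too close to call for 2; this pair is among those counted. Should a further pair of this class come up, what the gap is at B3LYP/def2-SVP serves as the estimate at B3LYP-D3(BJ)/def2-SVP, and 0.4 kcal/mol is what eight of ten keep within; the barriers themselves move somewhat further: 0.3 kcal/mol in the median against 0.2 kcal/mol, less than twice as far; these numbers are on the change of level alone, not on how true either level is. Here the gap moves by 0.0 kcal/mol and so lies within the 0.4 kcal/mol that eight of ten keep; and the order stands: the lower barrier is the phenyl member's at B3LYP/def2-SVP and at B3LYP-D3(BJ)/def2-SVP.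

How often such an estimate holds was counted on some computed cases of the class; for further cases it may hold less often.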